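How close must the methyl radical come to the five-membered ring of the substrate at the transition state, and how high does that transition state stand? The step as drawn: `c1c(cc(Cl)c(F)c1)[C@H](N1C(=O)c2[cH:2][c:3]([nH]c2CC1)-c1nc(ncc1)NC1CCOCC1)CO.[CH3:9]>>N(c1nc(ccn1)[C:3]1NC2CCN(C(=O)C=2[C@@H:2]1[CH3:9])[C@H](CO)c1cc(Cl)c(cc1)F)C1CCOCC1`. The change drawn is an addition of a small carbon radical to a ring carbon of a five-membered aromatic ring.

What can the structures tell us? One bond forms, C2-C9, between the methyl carbon C9 and the ring carbon C2. No bond breaks. C2 carries one hydrogen in the substrate and keeps it in the product, where it also holds C9. Its ring neighbours are C3 and the carbon that bears the carbonyl group. C3 is bonded to the ring nitrogen and to a six-membered ring with two nitrogens. In the product, C3 is the radical carbon, and C2-C3 turns into a single bond.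

Two questions arise from these drawings. How long is the forming bond at the transition state, and what does the ring bond C2-C3 look like there? The transition state has C2-C9 measuring 2.25 Å in the transition structure, beside C2-C3 of length 1.40 Å at the saddle point. For the ring bond, the two sides of the step give a C2-C3 separation of 1.37 Å at the reactant end of the path and a C2-C3 distance of 1.51 Å at the product end. The new bond in the product has C2-C9 of length 1.54 Å at the end of the path.

What remains open is the energy. For that, barriers start from the isolated molecules, in gas-phase electronic energy. Both geometries and energies were computed with the neural network potential OrbMol v2. How high is the transition state, then? The calculation finds a barrier of 6.1 kcal/mol. And where does the step finish? Computed for the two sides is a reaction energy of -26.9 kcal/mol, between the separated, relaxed molecules of both sides. One initial conformer lies behind the barrier. The potential was trained to match ωB97M-V/def2-TZVPD. To agree with DFT on similar steps, the energy of the separated reactants was raised by four tenths of a kcal/mol.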